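Student: When I quote a barrier for the addition of `C[N:7]=[O:3]` to `Cl[c:4]1[cH:5][cH:8][cH:2]o1`, how high is it, and what does the number depend on?

Tutor: Start with the ring of atoms in which the bonds change. At the saddle point the reacting atoms C4, C5, C8, C2, O3 and N7 form a ring of six, in the exo arrangement. Read the pieces off the labelled reaction, `Cl[c:4]1o[cH:2][cH:8][cH:5]1.C[N:7]=[O:3]>>C[N:7]1[C@:4]2(Cl)O[C@@H:2]([CH:8]=[CH:5]2)[O:3]1`. The furan carries chlorine on C4, and C4 and C2 are the two carbons next to the ring oxygen. The nitroso compound brings N7, which bears the methyl group, and O3. C4-N7 forms and C2-O3 forms, and these are the two new bonds of the step. Inside the furan, C4-C5 drops to a single bond, C8-C2 drops to a single bond, and C5-C8 rises to a double bond. N7-O3 drops to a single bond. The product `C[N:7]1[O:3][C@@H:2]2[CH:8]=[CH:5][C@@:4]1(Cl)O2` is bicyclic, with the old furan oxygen bridging C4 and C2.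

Now the energies. The saddle point and the minima on both sides were optimised at B3LYP-D3(BJ)/def2-SVP, and every other level is a single point on those structures. As a convention, what follows is electronic energy at B3LYP-D3(BJ)/def2-SVP in the gas phase wherever nothing else is named, with each barrier counted from the separated molecules. What does each level make of this one climb? What does each make of the reaction energy?

The geometry's own level yields a barrier of 16.2 kcal/mol in electronic energy above the separated molecules at B3LYP-D3(BJ)/def2-SVP in the gas phase. Next in the list of levels comes a barrier of 22.2 kcal/mol in electronic energy above the separated molecules at B3LYP/6-31G(d)//B3LYP-D3(BJ)/def2-SVP in the gas phase. With the same basis set and the dispersion term in the name, the result is a barrier of 15.9 kcal/mol in electronic energy above the separated molecules at B3LYP-D3(BJ)/6-31G(d)//B3LYP-D3(BJ)/def2-SVP in the gas phase. The next basis set brings a barrier of 20.9 kcal/mol in electronic energy above the separated molecules at B3LYP-D3(BJ)/def2-TZVP//B3LYP-D3(BJ)/def2-SVP in the gas phase. Then there is a barrier of 22.8 kcal/mol in electronic energy above the separated molecules at ωB97M-V/def2-TZVP//B3LYP-D3(BJ)/def2-SVP in the gas phase, and finally a barrier of 25.3 kcal/mol in electronic energy above the separated molecules at ωB97X-D/def2-TZVP//B3LYP-D3(BJ)/def2-SVP in the gas phase.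

The reaction energies come in the same order. The optimisation level has a -4.1 kcal/mol reaction energy in electronic energy between the separate, relaxed molecules of the two sides at B3LYP-D3(BJ)/def2-SVP in the gas phase. The two single points that come next have a 0.4 kcal/mol reaction energy in electronic energy between the separate, relaxed molecules of the two sides at B3LYP/6-31G(d)//B3LYP-D3(BJ)/def2-SVP in the gas phase and a -5.8 kcal/mol reaction energy in electronic energy between the separate, relaxed molecules of the two sides at B3LYP-D3(BJ)/6-31G(d)//B3LYP-D3(BJ)/def2-SVP in the gas phase. After them stands a 0.6 kcal/mol reaction energy in electronic energy between the separate, relaxed molecules of the two sides at B3LYP-D3(BJ)/def2-TZVP//B3LYP-D3(BJ)/def2-SVP in the gas phase. The remaining two have a -7.6 kcal/mol reaction energy in electronic energy between the separate, relaxed molecules of the two sides at ωB97M-V/def2-TZVP//B3LYP-D3(BJ)/def2-SVP in the gas phase and a -2.5 kcal/mol reaction energy in electronic energy between the separate, relaxed molecules of the two sides at ωB97X-D/def2-TZVP//B3LYP-D3(BJ)/def2-SVP in the gas phase.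

How does each barrier stand against that of the geometry's own level? Going from B3LYP-D3(BJ)/def2-SVP to B3LYP/6-31G(d)//B3LYP-D3(BJ)/def2-SVP, in electronic energy in the gas phase, raises the barrier, counted from the separated molecules, by 6.1 kcal/mol. Going from B3LYP-D3(BJ)/def2-SVP to B3LYP-D3(BJ)/6-31G(d)//B3LYP-D3(BJ)/def2-SVP, in electronic energy in the gas phase, moves the barrier, counted from the separated molecules, by 0.3 kcal/mol, which counts as about the same. Going from B3LYP-D3(BJ)/def2-SVP to B3LYP-D3(BJ)/def2-TZVP//B3LYP-D3(BJ)/def2-SVP, in electronic energy in the gas phase, raises the barrier, counted from the separated molecules, by 4.8 kcal/mol. Going from B3LYP-D3(BJ)/def2-SVP to ωB97M-V/def2-TZVP//B3LYP-D3(BJ)/def2-SVP, in electronic energy in the gas phase, raises the barrier, counted from the separated molecules, by 6.7 kcal/mol. Going from B3LYP-D3(BJ)/def2-SVP to ωB97X-D/def2-TZVP//B3LYP-D3(BJ)/def2-SVP, in electronic energy in the gas phase, raises the barrier, counted from the separated molecules, by 9.1 kcal/mol.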